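`CC(=O)[C:7]#[N+:5][O-:3].CCO[C:4]#[CH:6]`

Acetyl on C7, ethoxy on C4, a lone hydrogen on C6: those are the groups at the reacting atoms in `CC(=O)[C:7]#[N+:5][O-:3].CCO[C:4]#[CH:6]>>CCO[c:4]1[o:3][n:5][c:7](C(C)=O)[cH:6]1`. The left-hand molecule is a nitrile oxide. Its chain runs from the acetyl carbonyl carbon to C7, triple-bonded to N5, and on to O3; N5 carries the formal plus charge and O3 the formal minus. The right-hand molecule is ethoxyacetylene, a terminal alkyne, where C4 and C6 share the triple bond and C6 ends the chain. C7-C6 forms, joining the carbon of the nitrile oxide to the hydrogen-bearing alkyne carbon, and O3-C4 forms, joining the oxygen of the nitrile oxide to the ethoxy-bearing alkyne carbon. C7-N5 and C6-C4, each triple in the drawing, drop to double bonds. New in the product is a ring of five atoms, closed through the two new bonds, in which C4 now bears O3 beside its ethoxy group and C7 now bears C6 beside its acetyl group.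

A card (a summary in numbers, counted over reactions of one class) of this reaction's class rests on 42 reactions that we have computed ourselves; each is, as drawn, a 1,3-dipolar cycloaddition of a nitrile oxide to an alkyne; they all pair a nitrile oxide with a terminal alkyne; where a reaction has more than one path, the card counts the one that bonds the substituted carbon of the alkyne to the oxygen end of the dipole. All energies here are electronic, at ωB97M-V/def2-TZVP//B3LYP-D3(BJ)/def2-SVP in the gas phase, and a barrier is measured from the separated molecules. The card's barriers have a median of 11.2 kcal/mol; eight of ten lie between 8.6 kcal/mol and 14.7 kcal/mol. Tried on its own members, each left out in turn, the median of the others misses the calculated barrier by 2.3 kcal/mol on the mean; 50% of these estimates lie within two kcal/mol. For this reaction the estimate, the median of the other members, is 11.3 kcal/mol. This reaction's own calculation finds a barrier of 8.2 kcal/mol. This reaction's barrier falls under the lower end of the span of eight of ten of the card's barriers. The estimate missed by 3.1 kcal/mol, too high; that is larger than the card's mean error of 2.3 kcal/mol. At the saddle point, the card has C7-C6 between 2.10 Å and 2.21 Å in eight of ten reactions and estimates 2.16 Å; calculated: 2.10 Å; the card has O3-C4 between 2.39 Å and 3.02 Å in eight of ten reactions and estimates 2.68 Å; calculated: 3.36 Å.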